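`C/[CH:2]=[CH:3]\OC(F)(F)F.Clc1ccc([C:1](=[O:10])[O:5][OH:7])cc1>>C[C@H:2]1[C@@H:3](OC(F)(F)F)[O:7]1.Clc1ccc([C:1]([OH:10])=[O:5])cc1`

`C/[CH:2]=[CH:3]\OC(F)(F)F.C1CC1[C:1](=[O:10])[O:5][OH:7]>>C[C@H:2]1[C@@H:3](OC(F)(F)F)[O:7]1.C1CC1[C:1]([OH:10])=[O:5]`

The pair shown is made of two reactions of a single class: each time, from left to right as drawn, an epoxidation of an alkene by a peracid (the Prilezhaev reaction).

Same in the 4-chlorophenyl member and the cyclopropyl member: the alkene on the left-hand side, with a methyl group on C2, a trifluoromethoxy group on C3 and a double bond between those two carbons; and the peracid function, where C1 carries O10 as its carbonyl oxygen and O5 by a single bond, O5 is bonded to O7, and O7 to H7. The bonds that change are the same in both members.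

The right-hand side holds two molecules. One is an epoxide, a three-membered ring. The other is a carboxylic acid.

New on the right: C2-O7 and C3-O7, which make O7 the ring oxygen of the epoxide, and H7-O10, which makes O10 the hydroxyl oxygen of the acid. Gone from the left: O7-H7 and O7-O5. C2-C3 drops to a single bond, and so does C1-O10. O5-C1 rises to a double bond, leaving O5 as the carbonyl oxygen of the acid.

The one changed group is the substituent on C1: a 4-chlorophenyl group in the 4-chlorophenyl member, a cyclopropyl group in the cyclopropyl member. On the left it is bonded to C1 of the peracid, on the right to C1 of the acid. It therefore sits directly on an atom whose bonds change, and its own bond to C1 is unchanged. On the left, C1 and O5 lie between it and O7, and the alkene carbons are in a separate molecule. On the right, it stands in a separate molecule from the epoxide ring.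

Either member's reaction energy is a difference between the separate, relaxed molecules of the two sides: right-hand side less left-hand side; in the solvent model no structure is relaxed again: reactants and products stand as optimised in the gas phase; only the medium changes; the reaction energies stay electronic and at B3LYP-D3(BJ)/def2-SVP; a difference of 1.0 kcal/mol or less is too close to call; above that, the lower reaction energy is the more negative or less positive one.

The 4-chlorophenyl member has a reaction energy of -51.9 kcal/mol in the gas phase, the cyclopropyl member one of -50.9 kcal/mol, 1.0 kcal/mol from each other: no lower member is named.

In a conductor-like polarizable continuum model of toluene, -53.5 kcal/mol is computed as the reaction energy of the 4-chlorophenyl member, -52.4 kcal/mol as that of the cyclopropyl member, so that the 4-chlorophenyl member lies 1.1 kcal/mol lower.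

On paper, the cyclopropyl member's reaction forwards and the 4-chlorophenyl member's backwards add up to an exchange, whose energy is the cyclopropyl member's reaction energy less the 4-chlorophenyl member's.

Putting the conductor-like model of toluene in place of the gas phase shifts the 4-chlorophenyl member's reaction energy by -1.6 kcal/mol and the cyclopropyl member's by -1.5 kcal/mol; with its sign, the difference is +1.0 kcal/mol before and +1.1 kcal/mol after the change, 0.1 kcal/mol apart.

For 570 counted pairs from 412 reactions of the class, this change of medium shifts a reaction energy by 1.5 kcal/mol and the difference within a pair by 0.2 kcal/mol, median sizes; in eight pairs out of ten the difference changes by at most 0.5 kcal/mol; for the 314 pairs that can be ranked in the gas phase, the ranking in the conductor-like model of toluene is the same in 302, reversed in none and too close to call in 12; the pairs counted for the class include this pair.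

If a pair is a new one of this class, the difference in the gas phase is kept as the estimate in the conductor-like model of toluene, with 0.5 kcal/mol either way covering eight cases out of ten; in 302 of the 314 ranked pairs the lower member stays the same; for a single reaction energy the median shift is 1.5 kcal/mol: at least twice a difference's 0.2 kcal/mol; the accuracy of the continuum model is not what these counts test.

Carried over unchanged, this pair's difference would be off by 0.1 kcal/mol, within the 0.5 kcal/mol allowed; in the gas phase no lower member can be named, while in the conductor-like model of toluene the 4-chlorophenyl member lies lower.

How often such an estimate holds was counted on some computed cases of the class; for further cases it may hold less often.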